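`Clc1ccc(/[CH:7]=[S+:6]/[O-:4])cc1.c1csc([C:9]#[CH:1])c1`

Start with the ring of five atoms in which the bonds change: C7, S6, O4, C1 and C9. Here is the reaction as drawn: `Clc1ccc(/[CH:7]=[S+:6]/[O-:4])cc1.c1csc([C:9]#[CH:1])c1>>Clc1ccc([C@@H:7]2[S:6][O:4][CH:1]=[C:9]2c2cccs2)cc1`. As drawn, from left to right, this step is a 1,3-dipolar cycloaddition of a sulfine (a thiocarbonyl oxide) to an alkyne.

On the left, `[O-:4]/[S+:6]=[CH:7]/c1ccc(Cl)cc1` has a chlorophenyl ring on C7. C7 is double-bonded to S6, S6 carries the formal plus charge, and O4 on S6 carries the formal minus charge. The partner `[CH:1]#[C:9]c1cccs1` has a thiophene ring on C9, and C9 is triple-bonded to C1, the end of the alkyne that carries a hydrogen. On the right, all five atoms are closed into one ring. Read round it: C7 to S6, S6 to O4, O4 to C1, C1 to C9, and C9 back to C7. Two bonds form, C7-C9 and O4-C1. C7-S6 drops to a single bond. C9-C1 is drawn triple on the left and double on the right, and that double bond sits in the new ring, with the thiophene on C9. The chlorophenyl ring stays on C7, which now holds one hydrogen and is a stereocentre. The product as drawn has no formal charges.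

A chemist planning this step has to get from these drawings to numbers, and the path from the reactant end is the place to begin. What follows is electronic energy at B3LYP-D3(BJ)/def2-SVP in the gas phase wherever nothing else is named, with each barrier counted from the complex of the two partners. The bond orders are of Wiberg's kind, in the IAO basis. The path runs in one stage. Keep an eye on the two pairs of atoms that end up bonded, C7 with C9 and O4 with C1: 2% into the stretch of the path in which the bonds change, the electronic energy at B3LYP-D3(BJ)/def2-SVP in the gas phase stands at 8.4 kcal/mol above the complex of the two partners; C7-C9 is 2.78 Å long (bond order 0.04), O4-C1 is 2.37 Å long (0.09).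

Where does the transition state lie? The transition state lies at 32% of the stretch of the path in which the bonds change. How high is that point? The calculation gives a barrier in electronic energy above the complex of the two partners at B3LYP-D3(BJ)/def2-SVP in the gas phase that comes to 17.5 kcal/mol. Beside it stands a barrier in electronic energy above the complex of the two partners at ωB97M-V/def2-TZVP//B3LYP-D3(BJ)/def2-SVP in the gas phase that comes to 27.3 kcal/mol.

How far along are the two forming bonds at the transition state? The two forming bonds have made 29% of their change in bond order at the transition state, on average: by that measure (under 40% early, over 60% late) it is early; where it lies on the way, in per cent of the stretch, is another measure. Which of them has come further there? At the transition state, C7-C9 is less advanced than O4-C1. And do the two bonds change together or one after the other? Along the path C7-C9 lags behind O4-C1. Where does each of them reach the midpoint of its change? O4-C1 is half changed at 38% of the stretch of the path in which the bonds change, and C7-C9 is half changed at 60% of that stretch.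

Now turn again to C7-C9 and O4-C1 in the forming ring: 98% into the stretch of the path in which the bonds change, the electronic energy at B3LYP-D3(BJ)/def2-SVP in the gas phase stands at 36.0 kcal/mol below the complex of the two partners; C7-C9 is 1.61 Å long (bond order 0.91), O4-C1 is 1.37 Å long (1.07). At 98% of that stretch the path is not yet at its end: the energy there lies 15.3 kcal/mol above the minimum at the product end of the path. The step as a whole has a reaction energy of -51.3 kcal/mol in electronic energy between the minima at the two ends of the path at B3LYP-D3(BJ)/def2-SVP in the gas phase. A basis as small as def2-SVP describes oxidised sulfur poorly. B3LYP-D3(BJ)/def2-SVP puts this step's reaction energy too low: on the same geometries ωB97M-V/def2-TZVP gives -44.8 kcal/mol.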